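`N[C:7](C[C:5](O)(O)[C:3](N)=O)=[O:2]`

The bonds to make are C5-C7 and C3-O2, and the bond to break is C5-C3, in this step: `N[C:7](C[C:5](O)(O)[C:3](N)=O)=[O:2]>>N[C:7]1([O:2][C:3](N)=O)C[C:5]1(O)O`.

A carbon-carbon bond forms, a carbon-oxygen bond forms, a carbon-carbon bond breaks and a carbon-oxygen double bond becomes a single bond: this step and the other members of its class, steps that start from one molecule, taken from two public data sets and computed anew, share this pattern of bonds.

Membership goes by the changing bonds and by which of them share an atom, not by what else the molecule bears; the largest member has 10 non-hydrogen atoms.

The reactant is an open chain of four carbons with a primary amide at each end. C7 is the carbonyl carbon of one amide: it bears an amino group, the double bond to O2 and a methylene group, and that methylene links it to C5. C5 carries two hydroxyl groups on the one carbon and stands between the methylene and C3. C3 is the carbonyl carbon of the second amide, with its own amino group and its own carbonyl oxygen. The molecule is neutral as drawn and reacts alone, so every bond in question lies inside this one chain. The atoms at work are C3, C5, C7 and O2, and at the saddle point they form a ring of four atoms. In the product, a new C5-C7 bond closes a cyclopropane ring with the methylene carbon as its third corner. C7-O2 drops to a single bond, and C7 now bears an amino group and O2 outside the ring. The new C3-O2 bond makes a carbamate group: C3 now bears O2, an amino group and a carbonyl oxygen. C5, cut from C3, now bears its two hydroxyl groups outside the ring.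

Counted from the minimum at the reactant end of the path: electronic energies, gas phase, geometries from B3LYP-D3(BJ)/def2-SVP throughout.

From B3LYP/def2-SVP to B3LYP-D3(BJ)/def2-SVP this step's barrier goes from 84.3 kcal/mol to 83.7 kcal/mol: by -0.6 kcal/mol.

Among the 119 steps of its class computed alike the median move is -0.1 kcal/mol; between -1.0 kcal/mol and +0.4 kcal/mol lie eight of ten: this step lies inside that span.

A small median move, -0.1 kcal/mol: the allowance is what to mind; for a next step of this class computed alike, add the class's median to its barrier at B3LYP/def2-SVP and allow 0.9 kcal/mol either way for the barrier at B3LYP-D3(BJ)/def2-SVP: of the steps counted, eight of ten or more bear that out.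

Left as it stands, this step's 84.3 kcal/mol at B3LYP/def2-SVP lies 0.6 kcal/mol from its barrier at B3LYP-D3(BJ)/def2-SVP; once the median is added the distance is 0.5 kcal/mol (the sum: 84.2 kcal/mol): within the allowance.

The 119 steps counted include this step.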